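Reading `O=C1CC[N+:1](=[CH2:2])[N-:4]1.C/[CH:9]=[N:6]/C>>C[C@H:9]1[N:4]2C(=O)CC[N:1]2[CH2:2][N:6]1C` from left to right, two bonds have to be made, C2-N6 and N4-C9, and no bond has to be broken. C2-N1 drops to a single bond, and N6-C9 drops to a single bond. The step drawn here, read from left to right, is a 1,3-dipolar cycloaddition of an azomethine imine to an imine.

The dipole, `[CH2:2]=[N+:1]1CCC(=O)[N-:4]1`, is built on a five-membered ring that holds a carbonyl group. Its positively charged nitrogen N1 carries the methylene carbon C2 through a double bond, and its negatively charged nitrogen N4 is bonded to N1 and to the carbonyl carbon. The partner, `C/[CH:9]=[N:6]/C`, has a double bond between C9 and N6, with a methyl group on each of the two atoms. The product, `C[C@@H:9]1[N:6](C)[CH2:2][N:1]2CCC(=O)[N:4]12`, has two five-membered rings that share a nitrogen-nitrogen bond. The new ring runs through N1, C2, N6, C9 and N4. C2 ends up joined to N1 and N6, and C9 to N4 and N6, with its methyl group still on it.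

Following these four atoms along the path takes energies and bond orders. What follows is electronic energy at B3LYP-D3(BJ)/def2-SVP in the gas phase wherever nothing else is named, with each barrier counted from the complex of the two partners. Throughout, bond orders are Wiberg bond orders in the IAO basis. How far apart do C2 and N6 stand, and N4 and C9, near the start? 2% into the stretch of the path in which the bonds change, the electronic energy at B3LYP-D3(BJ)/def2-SVP in the gas phase stands at 7.2 kcal/mol above the complex of the two partners; C2-N6 is 2.68 Å long (bond order 0.05), N4-C9 is 2.63 Å long (0.05).

Where does the transition state lie? The transition state comes at 52% of the stretch of the path in which the bonds change. Its shape is endo: the methyl group on C9, the carbon of the imine partner, points to the side of N1, the middle atom of the dipole.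

How high does the transition state stand? The calculation gives a 19.7 kcal/mol barrier in electronic energy above the complex of the two partners at B3LYP-D3(BJ)/def2-SVP in the gas phase. Beside it stands a 20.7 kcal/mol barrier in electronic energy above the complex of the two partners at ωB97M-V/def2-TZVP//B3LYP-D3(BJ)/def2-SVP in the gas phase.

How far have the bonds changed at the transition state? Judged by how far the bond changes have come at the transition state, 41% on average (under 40% early, over 60% late), the transition state is central; the per cent of the stretch says where it lies on the way, which is another measure. Along the path the bonds change in one stage. C2, N6, N4 and C9 are the atoms to look at there. 52% into the stretch of the path in which the bonds change, the electronic energy at B3LYP-D3(BJ)/def2-SVP in the gas phase stands at 19.7 kcal/mol above the complex of the two partners; C2-N6 is 1.94 Å long (bond order 0.48), N4-C9 is 2.18 Å long (0.33).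

At 52% of that stretch the path is not yet at its end: the energy there lies 40.1 kcal/mol above the minimum at the product end of the path. The step has a -20.4 kcal/mol reaction energy in electronic energy between the minima at the two ends of the path at B3LYP-D3(BJ)/def2-SVP in the gas phase.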